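Two bonds have to be made in `[CH:6]#[N+:7][NH-:3].COC(OC)[CH:1]=[CH2:5]>>COC(OC)[C@H:1]1[CH:6]=[N:7][NH:3][CH2:5]1`: C6-C1 and N3-C5. The step drawn here, read from left to right, is a 1,3-dipolar cycloaddition of a nitrile imine to an alkene. The nitrile imine `[CH:6]#[N+:7][NH-:3]` is a chain of three heavy atoms: C6 carries one hydrogen and is triple-bonded to N7, which bears a formal positive charge, and N3 at the other end carries one hydrogen and a formal negative charge. The alkene `[CH2:5]=[CH:1]C(OC)OC` has a terminal methylene carbon, C5, double-bonded to C1, and C1 carries one hydrogen and a dimethoxymethyl group. Of the four atoms that gain a new bond, only C1 carries a substituent beyond hydrogen. The product `COC(OC)[C@H:1]1[CH:6]=[N:7][NH:3][CH2:5]1` is a five-membered ring, running C1, C6, N7, N3, C5, closed by the two new bonds. C1-C5 drops to a single bond, and C6-N7, triple on the left, is double in the ring; no pair of bonded atoms comes apart. The formal charges on N7 and N3 are absent from the product. The drawing of the product fixes C1 as a stereocentre, with hydrogen, the dimethoxymethyl carbon, C6 and C5 as its four substituents. The two levels differ in how the energy is computed, not in the structures: the geometries are those of B3LYP-D3(BJ)/def2-SVP; the energies are electronic, in the gas phase; each reaction energy is taken between the separate, relaxed molecules of the two sides. This step's reaction energy is -57.6 kcal/mol at B3LYP/def2-SVP and -62.9 kcal/mol at B3LYP-D3(BJ)/def2-SVP: the reaction energy shifts by -5.3 kcal/mol. Within the class, over 323 counted steps, the shift has a median of -7.1 kcal/mol, eight of ten from -9.2 kcal/mol to -5.6 kcal/mol; this step is among those counted and lies over that span. On a further step of the class, the estimate of the reaction energy at B3LYP-D3(BJ)/def2-SVP is the value at B3LYP/def2-SVP less 7.1 kcal/mol, with a margin of 2.1 kcal/mol, that span's farthest reach from its median; it is the shift's spread that the margin measures: how near either level comes to the true value is another matter. On this step: -57.6 kcal/mol less 7.1 kcal/mol gives -64.7 kcal/mol; the value computed at B3LYP-D3(BJ)/def2-SVP is -62.9 kcal/mol, a gap of 1.8 kcal/mol, inside the margin; a step beyond the span's end nearer the median can still lie inside the margin, which is the span's longer side.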